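The bonds to be made and broken are read from `CC(=O)c1ccc(/[CH:4]=[CH:2]/[CH2:8][Se@@:6](C)=[O:1])cc1>>CC(=O)c1ccc([C@@H:4]([CH:2]=[CH2:8])[O:1][Se:6]C)cc1`: C4-O1 forms and C8-Se6 breaks. As drawn, from left to right, this step is a [2,3]-sigmatropic rearrangement of an allylic sulfoxide or selenoxide (the Mislow-Evans type).

The reactant is an allyl methyl selenoxide with a para-acetylphenyl group at the far end of its allyl unit. Se6 carries three drawn partners: a methyl group, the oxygen O1 through a double bond, and the methylene carbon C8. The drawing also specifies the configuration at Se6. C8 is bonded to C2, and C2 is joined to C4 by a trans double bond. C4 bears one hydrogen and the benzene ring, whose acetyl group stands para to C4.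

The product is a methylselenenate ester of an allylic alcohol. Se6 is two-coordinate here, bonded to O1 and to its methyl group, and O1 bridges Se6 and C4. C4 is now a stereocentre with four different groups: hydrogen, the acetylphenyl ring, O1 and a vinyl group. That vinyl group consists of C2 and C8, with C8 as its terminal methylene.

Three further bonds differ between the two drawings: C2-C8 rises to a double bond, C4-C2 drops to a single bond and Se6-O1 drops to a single bond. At the transition state, O1, Se6, C8, C2 and C4 form a ring of five atoms.

Only the level of the energy changes: the geometries are those of B3LYP-D3(BJ)/def2-SVP; electronic energies in the gas phase are used throughout; reaction energies are differences between the reactant and the product, each at its lowest located minimum. At B3LYP-D3(BJ)/def2-SVP this step's reaction energy is -13.8 kcal/mol; at B3LYP-D3(BJ)/def2-TZVP it is -6.9 kcal/mol: a shift of +6.9 kcal/mol. Within the class, over 139 counted steps, the shift has a median of +11.6 kcal/mol, eight of ten from +6.5 kcal/mol to +13.0 kcal/mol; this step, one of those counted, lies inside that span. For a further step of this class, add 11.6 kcal/mol to the value at B3LYP-D3(BJ)/def2-SVP, and the result estimates its reaction energy at B3LYP-D3(BJ)/def2-TZVP, give or take 5.1 kcal/mol (how far the span above reaches from its median); that margin is on the change of level alone. Applied to this step, the rule turns -13.8 kcal/mol into -2.2 kcal/mol (plus 11.6 kcal/mol); at B3LYP-D3(BJ)/def2-TZVP the calculation gives -6.9 kcal/mol; the difference, 4.7 kcal/mol, is inside the margin.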